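I start with the bonds to make and break, and I read them off `N/[N:2]=[CH:3]\[C:8](N)=[C:7](/N)O>>N[N:2]1[CH:3]=[C:8](N)[C:7]1(N)O`. C7-N2 is the new bond. C7-C8 drops to a single bond. C8-C3 rises to a double bond. C3-N2 drops to a single bond.

Now the substituents. N2 carries an amino group and C3 a hydrogen. C8 carries an amino group. C7 carries an amino group and a hydroxyl group. In the product C7 is joined to N2, so a ring closes, with N2, C3, C8 and C7 as its four atoms. At the saddle point the reacting atoms form a ring of four atoms.

I take the saddle point and the minima on both sides as optimised at B3LYP-D3(BJ)/def2-SVP, in the gas phase. Every other level is a single point on those structures. So I have three questions. How high is the barrier where the geometry was found? What do the other levels give for this same saddle point? How far do their numbers lie from the first one?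

One convention comes before any energy: barriers are counted from the minimum at the reactant end of the path; unless something else is named they are given in electronic energy, in the gas phase, at B3LYP-D3(BJ)/def2-SVP.

I begin with the level that found the geometry. The calculation has a barrier in electronic energy above the minimum at the reactant end of the path at B3LYP-D3(BJ)/def2-SVP in the gas phase that comes to 62.8 kcal/mol. The next level carries the same basis set. A single point there yields a barrier in electronic energy above the minimum at the reactant end of the path at B3LYP/def2-SVP//B3LYP-D3(BJ)/def2-SVP in the gas phase that comes to 62.8 kcal/mol. Then I turn to another functional and another basis set. The single point on the same structures brings a barrier in electronic energy above the minimum at the reactant end of the path at M06-2X/def2-TZVP//B3LYP-D3(BJ)/def2-SVP in the gas phase that comes to 64.9 kcal/mol.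

What separates the two ends of the path? I keep the same order of levels. The geometry's own level returns a 23.3 kcal/mol reaction energy in electronic energy between the minima at the two ends of the path at B3LYP-D3(BJ)/def2-SVP in the gas phase. I note a 22.7 kcal/mol reaction energy in electronic energy between the minima at the two ends of the path at B3LYP/def2-SVP//B3LYP-D3(BJ)/def2-SVP in the gas phase for the second level. The third level closes this set with a 21.1 kcal/mol reaction energy in electronic energy between the minima at the two ends of the path at M06-2X/def2-TZVP//B3LYP-D3(BJ)/def2-SVP in the gas phase.

Now I measure each barrier against the level of the geometry. Going from B3LYP-D3(BJ)/def2-SVP to B3LYP/def2-SVP//B3LYP-D3(BJ)/def2-SVP, in electronic energy in the gas phase, moves the barrier, counted from the minimum at the reactant end of the path, by 0.0 kcal/mol, which counts as about the same. Then the remaining level: going from B3LYP-D3(BJ)/def2-SVP to M06-2X/def2-TZVP//B3LYP-D3(BJ)/def2-SVP, in electronic energy in the gas phase, raises the barrier, counted from the minimum at the reactant end of the path, by 2.0 kcal/mol.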